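Look at the board, where you have structures and nothing else: `C/[N:1]=[N+:8](\C)[N-:4]C(=O)C(F)(F)F.C/[CH:6]=[CH:9]/OC(F)(F)F>>C[N:1]1[N:8](C)[N:4](C(=O)C(F)(F)F)[C@H:9](OC(F)(F)F)[C@H:6]1C`. The forecaster pictured N1, N8 and N4 as one three-atom unit, with the negative end capped by a trifluoroacetyl group. The step drawn here, read from left to right, is a 1,3-dipolar cycloaddition of an azimine to an alkene. Partner A is `C/[N:1]=[N+:8](\C)[N-:4]C(=O)C(F)(F)F`, which bears N1, N4 and N8, and partner B is `C/[CH:6]=[CH:9]/OC(F)(F)F`, which bears C6 and C9.

Read the drawing with me. N1 carries a methyl group and a formal double bond to the cationic N8, which carries a methyl group of its own. N4 bears the formal negative charge and the trifluoroacetyl group. On the alkene, C9 carries the trifluoromethoxy group and C6 carries a methyl group. Two bonds form, N1-C6 and N4-C9, and the product is drawn with a five-membered ring.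

What would tell the ends apart? The forecaster reasoned that the oxygen on C9 would push electron density onto C6. C6 should then be the nucleophilic end of the alkene, and C9 should be the electrophilic end. The forecaster argued that the trifluoroacetyl group would drain charge from N4 into the carbonyl. The forecaster then took N1 for the more nucleophilic end of the dipole, which is probably a mistake, as N1 is more likely the electrophilic end. So which ends should pair up? The forecaster concluded that N1 with C6 would be the dominant interaction, but its reasoning was mistaken: it had called both ends nucleophilic, and the rule is to pair a nucleophilic end with an electrophilic one. N1-C6 should then be the shorter of the two partial bonds at the transition state, and N4-C9 should be the longer. And where should the transition state sit? The forecaster judged that both partial bonds would be long enough to place it midway along the path, neither early nor late. How high should the climb be? The forecaster thought the acyl group would flatten N4 and lower its reactivity. It judged that the alkene would not be a strongly matched partner. The forecaster inferred a barrier from these points, counted from the complex of the two partners.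

Now turn to the calculation. The path has a single stage. At the saddle point you find a single imaginary frequency of 353i cm-1. In that mode, N1-C6 makes up 51% of the stretching of the two forming bonds in the imaginary mode, and N4-C9 makes up 49% of the stretching of the two forming bonds in the imaginary mode.

Unless the sentence names something else, read every energy as free energy (low modes after Grimme, 1 atm) at ωB97M-V/def2-TZVP on geometries from B3LYP-D3(BJ)/def2-SVP in the gas phase and every barrier as measured from the complex of the two partners. How high is the barrier, then? The calculation gives a barrier of 19.5 kcal/mol in free energy (low modes after Grimme, 1 atm) above the complex of the two partners at ωB97M-V/def2-TZVP//B3LYP-D3(BJ)/def2-SVP in the gas phase. The blind forecast of 24.0 kcal/mol for the barrier in free energy (low modes after Grimme, 1 atm) above the complex of the two partners at ωB97M-V/def2-TZVP//B3LYP-D3(BJ)/def2-SVP in the gas phase lies 4.5 kcal/mol over the calculated value.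

And the far end of the path? Next comes a -33.4 kcal/mol reaction energy in free energy (low modes after Grimme, 1 atm) between the minima at the two ends of the path at ωB97M-V/def2-TZVP//B3LYP-D3(BJ)/def2-SVP in the gas phase.

What does it cost to bend the two partners into shape? The electronic distortion energy of partner A at B3LYP-D3(BJ)/def2-SVP in the gas phase, 13.8 kcal/mol, is larger than that of partner B, 11.1 kcal/mol. Set against that cost is an electronic interaction energy of -24.0 kcal/mol between the two distorted partners at the transition state at B3LYP-D3(BJ)/def2-SVP in the gas phase.

Now the bonds themselves. The optimised structure has an N1-C6 distance of 2.06 Å at the transition state. The forecast of 2.18 Å for N1-C6 is 0.12 Å longer than the calculated value and counts as a hit. On the side of the trifluoroacetyl group, you read an N4-C9 distance of 2.14 Å. The forecast of 2.32 Å for N4-C9 is 0.18 Å longer than the calculated value. The finished ring has an N1-C6 distance of 1.47 Å at the product end of the path and an N4-C9 distance of 1.45 Å.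

A word on terms: the charges are IAO charges and the bond orders are of Wiberg's kind, in the IAO basis, at B3LYP-D3(BJ)/def2-SVP. How much charge has moved between the partners? Partner A has taken up 0.11 e of charge at the transition state, and partner B has given up 0.11 e of charge at the transition state.

How far have the bonds come? The two new ones show N1-C6 with a bond order of 0.42 at the transition state and N4-C9 with a bond order of 0.34. Inside the two partners you have N1-N8 with a bond order of 1.29, N8-N4 with a bond order of 1.19 and C6-C9 with a bond order of 1.42. N1-C6 stands at 42% of its change in bond order, and N4-C9 stands at 34% of its change in bond order. The two forming bonds have made 38% of their change in bond order on average, with a synchronicity of 0.89 at the transition state. The blind forecast that the transition state would be central does not hold: this is an early transition state.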